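`Br[C:3]1=[CH:4][CH2:5][CH2:7]1>>Br[C:3]([CH:4]=[CH2:5])=[CH2:7]` and `CC(C)(C)[C:3]1=[CH:4][CH2:5][CH2:7]1>>CC(C)(C)[C:3]([CH:4]=[CH2:5])=[CH2:7]`. The two reactions shown share their class: either one, taken from left to right as drawn, is an electrocyclic ring opening of a cyclobutene.

Both reactions are built on the same four labelled carbons, C3, C4, C5 and C7. The left-hand side of each reaction is a cyclobutene with a four-membered ring. In the bromo member and the tert-butyl member alike, C3 and C4 are the doubly bonded ring atoms on that side, and C5 and C7 are the ring methylene carbons. The right-hand side of each reaction is an open-chain diene, with the carbons in the sequence C7, C3, C4, C5. The C5-C7 bond breaks. C4-C3 drops to a single bond. C5-C4 rises to a double bond, and C3-C7 rises to a double bond too. The one group changed is the substituent on C3: a bromine atom in the bromo member, a tert-butyl group in the tert-butyl member. On both sides of each reaction, that group stands directly on C3, an atom whose bonds change.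

For both members the reaction energy is taken between the reactant and the product, each at its lowest located minimum, right-hand side less left-hand side; the four reaction energies are electronic energies, computed at B3LYP-D3(BJ)/def2-SVP; reactants and products keep their gas-phase structures, and the solvent model is applied to these in a single-point calculation; reaction energies are ranked with their signs, the more negative being the lower, and not ranked at 1.0 kcal/mol or less apart. Taken in the gas phase, the reaction energy is -8.9 kcal/mol in the bromo member's case and -4.6 kcal/mol in the tert-butyl member's; the difference comes to 4.3 kcal/mol, and the lower value belongs to the bromo member. In a conductor-like polarizable continuum model of toluene the bromo member shows a reaction energy of -9.3 kcal/mol, the tert-butyl member one of -5.0 kcal/mol, so that the bromo member lies 4.3 kcal/mol lower. On paper, the tert-butyl member's reaction forwards and the bromo member's backwards add up to an exchange, whose energy is the tert-butyl member's reaction energy less the bromo member's. On going from the gas phase to the conductor-like model of toluene the reaction energy of the bromo member shifts by -0.4 kcal/mol, the one of the tert-butyl member by -0.4 kcal/mol: the difference stays at +4.3 kcal/mol, the same to the tenth. In this class, where 177 pairs of 120 reactions are counted, 0.2 kcal/mol is the median size of a difference's change, 0.4 kcal/mol that of a reaction energy's shift; in eight pairs out of ten the change is 0.4 kcal/mol or less; of 114 pairs with a lower member in the gas phase, that member is still the lower in the conductor-like model of toluene in 108, the other one in none, and the call is too close in 6; this pair was itself counted. Given a further pair from this class, the difference in the gas phase is kept as the estimate in the conductor-like model of toluene, with 0.4 kcal/mol either way covering eight cases out of ten; the ranking is kept in 108 of 114 ranked pairs; for a single reaction energy the median shift is 0.4 kcal/mol, two times the difference's 0.2 kcal/mol or more; the accuracy of the continuum model is not what these counts test. In this pair the difference is the same to the tenth at both settings, within the rule's 0.4 kcal/mol; the ranking is the same both times: the bromo member lies lower in the gas phase and in the conductor-like model of toluene.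

How often such an estimate holds was counted on some computed cases of the class; for further cases it may hold less often.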